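Let me start with what the two paths share. Both leave from one molecule, `c1coc(/[CH:5]=[CH:4]/[CH2:7][O:2][CH:6]=[CH2:1])n1`. I read it atom by atom. C1 is the methylene end of a vinyl group, and C6 is the other carbon of that group. C6 carries O2. O2 carries C7, a methylene. C7 is joined to C4, and C4 is double-bonded to C5. C5 holds an oxazole ring, a five-membered ring with one oxygen and one nitrogen. That ring carries no labels in the reaction, and I leave it aside.

I now have a chain of six atoms: C1, C6, O2, C7, C4, C5. It has a double bond near each end. Bring C1 and C5 together and the reacting atoms form a ring of six. What must change? C1-C5 forms. O2-C7 breaks. That is one bond made and one bond lost. C6-O2 rises to a double bond, and so does C7-C4. C1-C6 drops to a single bond, and so does C4-C5. The whole change reads `c1coc(/[CH:5]=[CH:4]/[CH2:7][O:2][CH:6]=[CH2:1])n1>>c1coc([C@@H:5]([CH2:1][CH:6]=[O:2])[CH:4]=[CH2:7])n1`.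

In the product, C6 and O2 are an aldehyde group. C1 is a methylene between C6 and C5. C4 and C7 are a new vinyl group on C5. C5 now holds four different groups, and that makes it a stereocentre.

Here is the fork. The bonds do not tell the paths apart: both make and break the same ones. The paths go by the shape of the ring of reacting atoms, a boat on one and a chair on the other. The boat path ends at `[CH2:7]=[CH:4][C@H:5]([CH2:1][CH:6]=[O:2])c1ncco1`. The chair path ends at `[CH2:7]=[CH:4][C@@H:5]([CH2:1][CH:6]=[O:2])c1ncco1`. These two drawings differ in the configuration at C5 alone. They are mirror images, and the hand drawn is arbitrary: the reactant is achiral, so each path gives both enantiomers.

I write down what stays open. How far has each bond come at each transition state? How high is each barrier? Does the shape touch the energy of reaction at all?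

I take the bonds now. The bond orders are of Wiberg's kind, in the IAO basis, at B3LYP-D3(BJ)/def2-SVP. Which has come further on the boat path, C1-C5 or O2-C7? At the boat transition state, C1-C5 is less advanced than O2-C7. I put the same question to the chair path. At the chair transition state, C1-C5 is less advanced than O2-C7.

Now to energy. I need one convention for both paths. What follows is electronic energy at ωB97M-V/def2-TZVP on geometries from B3LYP-D3(BJ)/def2-SVP in the gas phase wherever nothing else is named, with each barrier counted from the reactant at its lowest located minimum. How high does each transition state lie? From the boat path to the chair path the barrier in electronic energy above the reactant at its lowest located minimum at ωB97M-V/def2-TZVP//B3LYP-D3(BJ)/def2-SVP in the gas phase goes down by 4.3 kcal/mol, from 39.1 kcal/mol to 34.8 kcal/mol. I commit to that gap and give the verdict. The chair path is favoured over the boat path, of the paths computed.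

Next, the far end of each path. Does the energy of reaction tell the two apart? The reaction energy in electronic energy between the separate, relaxed molecules of the two sides at ωB97M-V/def2-TZVP//B3LYP-D3(BJ)/def2-SVP in the gas phase on the boat path, -13.8 kcal/mol, and that on the chair path, -13.8 kcal/mol, are about the same.

I go back to the transition states, one question at a time. Where along its path does each one stand? The transition state is central in both paths. How evenly do the two bond changes run on each path? The synchronicity at the chair transition state, 0.66, is larger than that at the boat transition state, 0.59. And the shares of bond change themselves? The two paths are about the same in the mean share of their change in bond order that the two forming and breaking bonds have made, the share of its change in bond order that C1-C5 has made and the share of its change in bond order that O2-C7 has made, all at the transition state.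

One thing remains: the barriers at the level of the geometries. The barrier in electronic energy above the reactant at its lowest located minimum at B3LYP-D3(BJ)/def2-SVP in the gas phase on the chair path, 29.0 kcal/mol, is lower than that on the boat path, 32.1 kcal/mol.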